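`C=[C:6]([NH2:3])[NH:4][C:1]#N`

Let me start with what sits where. C6 is the crowded point of the drawing, in the plain sense of having three neighbours. It carries a methylene end through a double bond, the amino nitrogen N3, and the nitrogen N4. N4 bears one hydrogen, and its other neighbour is C1. C1 is the carbon of the cyano group, triple-bonded to its own nitrogen. So one nitrogen holds the cyano group, and a free amino group sits on the carbon next door. I write the step down before I touch it: `C=[C:6]([NH2:3])[NH:4][C:1]#N>>C=[C:6]=[NH:4].N#[C:1][NH2:3]`.

Now I read off the changes. N3-C1 forms. N4-C1 breaks. C6-N3 breaks. That makes one bond formed and two broken. N4-C6 rises to a double bond, as the drawn product shows. The amino group keeps both its hydrogens, and N4 keeps its one. The cyano group has moved from N4 to N3. One fragment holds C6, N4 and the methylene carbon: `C=[C:6]=[NH:4]`. The other holds N3 and the cyano group: `N#[C:1][NH2:3]`. The reacting atoms C6, N3, C1 and N4 form a ring of four atoms at the transition state. I commit to that reading.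

Before any number, I set out what one would expect from these structures. I borrow the reasoning of a forecaster who worked blind. The forecaster reasoned that N3 adding to the nitrile carbon C1 should be the easiest part of the motion. It concluded that the forming bond should run ahead of the bonds that break. The forecaster pictured two stages through one saddle: addition-like, then fragmentation. The forecaster judged that the reactant would be well conjugated and the ketenimine high in energy. It reasoned that the step would be endothermic. It concluded that the transition state should resemble the products and come late. It argued that a four-center transfer onto a nitrile carbon would be costly, and that the energy balance should push the barrier higher still.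

Now I walk the path. What follows is electronic energy at B3LYP-D3(BJ)/def2-SVP in the gas phase wherever nothing else is named, with each barrier counted from the minimum at the reactant end of the path. By bond order is meant the Wiberg bond order in the IAO basis. Three ring bonds carry the story: N3-C1, N4-C1 and C6-N3. I look at those three on the climb. 25% into the stretch of the path in which the bonds change, the electronic energy at B3LYP-D3(BJ)/def2-SVP in the gas phase stands at 43.1 kcal/mol above the minimum at the reactant end of the path; N3-C1 is 1.82 Å long (bond order 0.32), N4-C1 is 1.44 Å long (1.00), C6-N3 is 1.44 Å long (0.98).

The next thing to locate is the top of the climb. The transition state comes at 61% of the stretch of the path in which the bonds change. How high is that top? In the calculation the climb comes out as a 70.4 kcal/mol barrier in electronic energy above the minimum at the reactant end of the path at B3LYP-D3(BJ)/def2-SVP in the gas phase. Beside it stands a 68.8 kcal/mol barrier in electronic energy above the minimum at the reactant end of the path at ωB97M-V/def2-TZVP//B3LYP-D3(BJ)/def2-SVP in the gas phase. The blind forecast of 44.0 kcal/mol for the barrier in electronic energy above the minimum at the reactant end of the path at B3LYP-D3(BJ)/def2-SVP in the gas phase lies 26.4 kcal/mol under the calculated value.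

I turn to the balance among the bonds at the saddle. At the transition state, C6-N3 is less advanced than N3-C1, and at the transition state, C6-N3 is less advanced than N4-C1. As for where the saddle falls, the blind forecast that the transition state would be late holds: judged by how far the bond changes have come, the transition state is late.

Do the bonds change together or in turn? I track each one along the stretch. N3-C1 reaches half of its change at 36% of the stretch of the path in which the bonds change, N4-C1 reaches half of its change at 43% of that stretch, and C6-N3 reaches half of its change at 77% of that stretch. Along the path C6-N3 lags behind N4-C1. On sequence, the blind forecast that N3-C1 would change before C6-N3 along the path holds: along the path N3-C1 changes before C6-N3.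

The shape of the whole path comes next. The forecast that the path would run in two stages does not hold: the path has a single stage.

I take one more look at the three ring bonds, past the top. 99% into the stretch of the path in which the bonds change, the electronic energy at B3LYP-D3(BJ)/def2-SVP in the gas phase stands at 56.0 kcal/mol above the minimum at the reactant end of the path; N3-C1 is 1.34 Å long (bond order 1.17), N4-C1 is 2.81 Å long (0.00), C6-N3 is 2.19 Å long (0.14). At 99% of that stretch the path is not yet at its end: the energy there lies 34.8 kcal/mol above the minimum at the product end of the path. The calculation gives a reaction energy in electronic energy between the minima at the two ends of the path at B3LYP-D3(BJ)/def2-SVP in the gas phase that comes to 21.2 kcal/mol.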